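The question is how high the barriers of the endo and exo cycloadditions of `CS(=O)(=O)n1[cH:6][cH:8][cH:4][cH:2]1` with `CCC[CH:1]=[O:3]` are, and how their transition states compare.

Two bonds have to be made, C6-C1 and C2-O3, and none is drawn as broken, in the reaction `CS(=O)(=O)n1[cH:6][cH:8][cH:4][cH:2]1.CCC[CH:1]=[O:3]>>CCC[C@@H:1]1[C@H:6]2N(S(C)(=O)=O)[C@H:2]([CH:4]=[CH:8]2)[O:3]1`. In `CS(=O)(=O)n1[cH:6][cH:8][cH:4][cH:2]1` the five-membered ring holds the nitrogen and the four carbons C2, C4, C8 and C6; the nitrogen carries the methylsulfonyl group and is bonded to both C2 and C6. In `CCC[CH:1]=[O:3]` the carbonyl carbon C1 carries the propyl group and is double-bonded to O3. The two ring carbons bonded to the nitrogen are the ends that react: C6 takes C1, and C2 takes O3.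

The drawn double bonds have to shift as well. C1-O3 drops to a single bond. C6-C8 and C4-C2 each drop to a single bond, and C8-C4 rises to a double bond. In the product the nitrogen bridges C6 and C2, and a new five-membered ring runs through C6, C1, O3, C2 and the nitrogen.

Where, then, is the fork? The same bonds form on both paths, and the paths go by different names, with the propyl group as the reference group for both. The endo path ends in `CCC[C@@H:1]1[C@H:6]2N(S(C)(=O)=O)[C@H:2]([CH:4]=[CH:8]2)[O:3]1` and the exo path ends in `CCC[C@H:1]1[C@H:6]2N(S(C)(=O)=O)[C@H:2]([CH:4]=[CH:8]2)[O:3]1`. These two products differ in the configuration at C1, the carbon that carries the propyl group.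

What stays open can be put as questions. How high is each barrier? Which path do the computed energies favour? Which new bond has come further at each transition state? In what do the two transition states differ?

At the endo transition state the reacting atoms form a ring of six atoms, and at the exo transition state they form a ring of six atoms as well.

Now the heights of the two saddle points. What follows is electronic energy at ωB97M-V/def2-TZVP on geometries from B3LYP-D3(BJ)/def2-SVP in the gas phase, with each barrier counted from the separated molecules, wherever nothing else is named. In the calculation, from the endo path to the exo path the barrier in electronic energy above the separated molecules at ωB97M-V/def2-TZVP//B3LYP-D3(BJ)/def2-SVP in the gas phase goes up by 3.4 kcal/mol, from 28.2 kcal/mol to 31.6 kcal/mol. The endo path is favoured over the exo path, of the paths computed.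

Next comes the inner structure of the two saddle points. By bond order is meant the Wiberg bond order in the IAO basis, by charge the IAO charge, at B3LYP-D3(BJ)/def2-SVP. Which new bond has come further on the endo path? C6-C1 is further along than C2-O3 at the endo transition state. And on the exo path? C6-C1 is further along than C2-O3 at the exo transition state. Where on the path do the saddle points stand? The transition state is central in both paths.

Do the distances and charges at the reacting atoms C6, C2, C1 and O3 tell the two transition states apart? In the optimised structures, the two paths are about the same in the C6-C1 distance, the C2-O3 distance, the charge on C6, the charge on C2, the charge on C1 and the charge on O3, all at the transition state.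

The two products, which differ at C1, can be set side by side too: the reaction energy in electronic energy between the separate, relaxed molecules of the two sides at ωB97M-V/def2-TZVP//B3LYP-D3(BJ)/def2-SVP in the gas phase on the endo path, 8.2 kcal/mol, and that on the exo path, 8.5 kcal/mol, are about the same.

Last, the two saddle points carry a second pair of numbers, to be set beside the first pair: the barrier in electronic energy above the separated molecules at B3LYP-D3(BJ)/def2-SVP in the gas phase on the exo path, 28.7 kcal/mol, is higher than that on the endo path, 26.2 kcal/mol.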